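`Br[C:7]#[N+:2][O-:8].c1cc([C:6]2=[CH:9]CCC2)ccn1`

Five reacting atoms form the ring at the transition state: C7, N2 and O8 from `Br[C:7]#[N+:2][O-:8]`, and C6 and C9 from `c1cc([C:6]2=[CH:9]CCC2)ccn1`. The bromine-bearing molecule supplies a chain, with C7 bonded to N2 and N2 bonded to O8, and the bromine stands on C7. The other molecule supplies the double bond C9-C6. C6 carries the pyridine ring, C9 carries a hydrogen, and both belong to the carbocycle.

The two ends of the chain can meet the two ends of the double bond in two ways. Which bonds does each way make? In path 1, C7-C9 forms and O8-C6 forms: `Br[C:7]#[N+:2][O-:8].c1cc([C:6]2=[CH:9]CCC2)ccn1>>Br[C:7]1=[N:2][O:8][C@:6]2(c3ccncc3)CCC[C@H:9]12`. In path 2, C7-C6 forms and O8-C9 forms: `Br[C:7]#[N+:2][O-:8].c1cc([C:6]2=[CH:9]CCC2)ccn1>>Br[C:7]1=[N:2][O:8][C@@H:9]2CCC[C@:6]12c1ccncc1`. On either path the double bond between C6 and C9 drops to a single bond, and C7-N2, drawn triple in the reactant, is drawn double in the product.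

What differs in the products? Both hold a new five-membered ring fused to the carbocycle, with the bromine still on C7. In `Br[C:7]1=[N:2][O:8][C@:6]2(c3ccncc3)CCC[C@H:9]12` the pyridine ring stands on the carbon bonded to O8. In `Br[C:7]1=[N:2][O:8][C@@H:9]2CCC[C@:6]12c1ccncc1` it stands on the carbon bonded to C7.

A word on the measure used below: bond orders are Wiberg bond orders in the IAO basis, at B3LYP-D3(BJ)/def2-SVP. Three questions are open. How far has each path come at its transition state? How high is each barrier? And what, if anything, sets the two transition states apart?

Take path 1, where C7 reaches for C9 and O8 reaches for C6. Its optimised saddle point has C7-C9 at 2.25 Å and O8-C6 at 2.56 Å at the transition state of path 1. In that structure, the two forming bonds have made 20% of their change in bond order on average.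

Path 2 joins the same chain to the double bond the other way round, C7 to C6 and O8 to C9. Its saddle point shows C7-C6 at 2.30 Å and O8-C9 at 2.33 Å at the transition state of path 2. There, the two forming bonds have made 24% of their change in bond order on average.

How high is each barrier? Energies now enter the account: here the level is ωB97M-V/def2-TZVP//B3LYP-D3(BJ)/def2-SVP in the gas phase, energies are told in electronic energy and a barrier is measured from the separated molecules, save where something else is named. For the two orientations, the barrier in electronic energy above the separated molecules at ωB97M-V/def2-TZVP//B3LYP-D3(BJ)/def2-SVP in the gas phase on path 1, 8.0 kcal/mol, and that on path 2, 8.1 kcal/mol, are about the same. Does a gap separate them? The barrier in electronic energy above the separated molecules at ωB97M-V/def2-TZVP//B3LYP-D3(BJ)/def2-SVP in the gas phase of path 2 and that of path 1 lie 0.1 kcal/mol apart, which counts as about the same. Can one path be named on these numbers? Path 1 and path 2 lie too close to name a winner.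

What, then, sets the two transition states apart? Begin with where they stand along their paths: the transition state is early in both paths. How evenly do the two forming bonds advance within each path? The synchronicity at the transition state of path 1, 0.73, is smaller than that at the transition state of path 2, 0.96.

The products remain, with the pyridine ring on a different carbon in each. For this pair, the reaction energy in electronic energy between the separate, relaxed molecules of the two sides at ωB97M-V/def2-TZVP//B3LYP-D3(BJ)/def2-SVP in the gas phase on path 2, -58.4 kcal/mol, is higher than that on path 1, -60.3 kcal/mol.

The two saddle points have one further pair of heights. The barrier in electronic energy above the separated molecules at B3LYP-D3(BJ)/def2-SVP in the gas phase on path 1, 2.4 kcal/mol, and that on path 2, 3.2 kcal/mol, are about the same.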